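Let us read the two structures before any number comes in. The hydroxy member is `[H]/N=[CH:2]\[C:3](C)=[C:1](\N)O`, and the whole step is `[H]/N=[CH:2]\[C:3](C)=[C:1](\N)O>>C[C:3](=[C:2]=N)[CH:1](N)O`. The hydrogen member is `[H]/N=[CH:2]\[C:3](C)=[CH:1]\N`, and it gives `C[C:3](=[C:2]=N)[CH2:1]N`. You see the same skeleton in both: an imine carbon C2 that bears H2, a middle carbon C3 that bears a methyl group, and C1, which bears an amino group. What has been changed? One group on C1: a hydroxy group in one member, a plain hydrogen in the other. Where does that put the change? Directly on an atom that takes up a new bond.

Now set reactant and product side by side. C1-H2 forms. C2-H2 breaks. C1-C3 drops to a single bond, and C3-C2 rises to a double bond. The reacting atoms C1, C3, C2 and H2 form a ring of four atoms at the transition state.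

That leaves you with questions. How high is each barrier? What does the group on C1 do to the charge there? How far has each bond to H2 come at the saddle point? Where does each step finish in energy?

For the energies we need a convention: what follows is electronic energy at B3LYP-D3/TZVP in the gas phase wherever nothing else is named, with each barrier counted from the reactant as the data set optimised it on its own. The energies are the RGD1 data set's own, at B3LYP-D3/TZVP; the set assigned each saddle point to its reaction with a trained classifier and reports no path followed from any of them at a DFT level; bond orders and charges are ours, at B3LYP-D3(BJ)/def2-SVP on the data set's geometries. On the barriers, the calculation finds that going from the hydrogen member to the hydroxy member lowers the barrier in electronic energy at B3LYP-D3/TZVP in the gas phase (above the reactant as the data set optimised it on its own) by 2.8 kcal/mol, from 68.4 kcal/mol to 65.6 kcal/mol.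

Turn to the saddle points themselves. A word on the quantities: the bond orders are of Wiberg's kind, in the IAO basis and the charges are IAO charges, at B3LYP-D3(BJ)/def2-SVP on the data set's geometries. The changed group stands on C1. What charge sits on that carbon? Computed, the charge on C1 at the transition state of the hydroxy member, 0.35 e, is more positive than that at the transition state of the hydrogen member, 0.00 e. And the hydrogen that C1 receives? The hydroxy member shows H2 with a charge of -0.01 e at the transition state of the hydroxy member, while its partner shows H2 with a charge of 0.01 e at the transition state of the hydrogen member. Next you ask about the two bonds to H2 and about the carbon that gives it up: the two members are about the same in the share of its change in bond order that C1-H2 has made, the share of its change in bond order that C2-H2 has made and the charge on C2, all at the transition state. Where does the saddle point stand between the two sides? Here the transition state is central in both members.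

One question remains, the energy of the product side, and there the reaction energy in electronic energy at B3LYP-D3/TZVP in the gas phase (between the molecules of the two sides, each as the data set optimised it on its own) for the hydroxy member, 14.2 kcal/mol, is lower than that for the hydrogen member, 16.9 kcal/mol.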